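The structure under discussion is `c1c[cH:6][c:1]([NH:3][C:2](=[O:7])[CH2:4][O:5]c2cc(C)c(c(C)c2)Cc2ccc(O)c(c2)C(C)C)c(c1)O`. At one end stands a phenol ring with an isopropyl group beside its hydroxyl. A methylene bridge joins that ring to a second ring, where a pair of methyl groups flank the bridge, and the ether oxygen O5 leads from this ring to the methylene C4. C4 is bonded to the carbonyl carbon C2, which holds O7 and N3, and N3 holds H3 and C1, a carbon of a third ring with a hydroxyl group on the ortho position. The moving part is C2-N3. No bond forms or breaks: this is a rotation about the carbon-nitrogen bond of an N-aryl amide. The side of O7 is held by C1 in the form it leaves and by H3 in the form it reaches. The neural network potential OrbMol v2 produced the structures and energies.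

The forecaster worked from a note on the starting form, the drawing and the kind of step, with no number, and took the start for the usual trans anilide, held further by the ortho hydroxyl donating to O7 and by a short contact from H3 to O5 across the C4 methylene. The end, the cis form with the ring beside the methylene, seemed to the forecaster to lie above the start, having given up some intrinsic amide preference and both contacts, while a hydroxyl reaching toward O5 recovered only part of this through a larger, strained ring and the aryl had to twist out of the amide plane. For the saddle, the forecaster pictured the nitrogen lone pair leaving conjugation with the carbonyl as N3 pyramidalised, and began from the cost of an ordinary secondary amide in the gas phase. An aryl on nitrogen appeared to reduce that cost, the lone pair being already partly shared with the ring, whereas the electron-withdrawing aryloxymethyl group on C2 appeared to add a little back. Breaking the hydrogen bond to O7 counted against the passage, the forecaster judged, though the ortho hydroxyl could donate to the pyramidal nitrogen at the saddle and offset much of that. The forecaster also reasoned that C2-N3 would lose its double-bond character and stretch at the saddle.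

The scale is gas-phase electronic energy, from the starting form. The computation finds a 15.4 kcal/mol barrier. One starting conformer stands behind the barrier. Counted from the start, the final form is 2.9 kcal/mol higher, leaving 12.5 kcal/mol for the reverse step. The guess for the barrier, 17.0 kcal/mol, proved 1.6 kcal/mol too high. The forecast of 6.0 kcal/mol for the end minus the start was 3.1 kcal/mol too high. OrbMol v2 mimics ωB97M-V with def2-TZVPD.

The geometry can now be followed atom by atom. C2-N3 is 1.37 Å in the form it leaves, 1.44 Å in the transition state and 1.37 Å in the form it reaches. For the axis at the transition state the forecast stood at 1.43 Å, 0.01 Å too short. In the form it leaves the dihedral angle O7-C2-N3-H3 is about 175°, at the saddle point 65°, in the form it reaches about 10°. The torsion angle O7-C2-N3-C1 runs from about 0° in the form it leaves to -64° at the saddle and to about 165° in the form it reaches. At the saddle point both groups on N3 lean toward O7, one on each face of the carbonyl plane. The angle sum at N3 reads about 340° at the saddle point, against 360° in the form it leaves and 357° in the form it reaches.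

Attention then moves outward to the bonds on either side of the axis. The group joined through C4-C2 turns as well: the torsion angle O5-C4-C2-O7 moves from about -25° through 1° in the transition state to about 105°. The starting conformer thus has O5 beside O7, so the forecaster's guess of a short contact from H3 to O5 did not hold there. C2-C4 goes from 1.53 Å through 1.51 Å in the transition structure to 1.53 Å. The group joined through N3-C1 turns as well: the departure from flat about N3-C1 is about 10° in the form it leaves, about 30° at the saddle and about 55° in the form it reaches. Only one of the two paths over the top was followed.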